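On seeing `c1ccc([N+:4](=[CH2:7])[O-:3])cc1.C1CC1[CH:6]=[CH2:9]>>c1ccc([N:4]2[CH2:7][CH2:9][C@H:6](C3CC3)[O:3]2)cc1`, the forecaster thought of a plain alkene meeting a neutral dipole. The step drawn here, read from left to right, is a 1,3-dipolar cycloaddition of a nitrone to an alkene. Partner A is `[CH2:7]=[N+:4]([O-:3])c1ccccc1`, which bears O3, N4 and C7, and partner B is `[CH2:9]=[CH:6]C1CC1`, which bears C6 and C9.

The drawing can be read before anything else. N4 carries the phenyl ring, O3 and the methylene carbon C7. The cyclopropyl group stands on C6, and C9 is the bare methylene end of the alkene. Two bonds form, C7-C9 and O3-C6. They close a five-membered ring made of O3, N4, C7, C9 and C6, with the phenyl group on N4 and the cyclopropyl group on C6. C7-N4 drops to a single bond, and C9-C6 drops to a single bond.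

The forecaster judged partner B an unactivated alkene that would donate only weakly through its ring. It mistakenly thought the phenyl group on N4 would spread out the charge of the dipole, though resonance cannot carry that charge into a group on the dipole's middle atom. It reasoned that this group should leave the orbitals of partner A much where they were. A fairly ordinary barrier should come from such a pair, the forecaster concluded. The forecaster reasoned that O3-C6 should be the longer of the two forming bonds at the transition state, since oxygen seemed to it the harder and more electronegative end and C6 the substituted partner. Both bonds should still be long next to their product values. The forecaster concluded that a moderate barrier and a clearly exothermic step should give an early transition state.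

Now the saddle point itself. The path has a single stage, and its transition state has a single imaginary frequency of 357i cm-1. There the reacting atoms form a ring of five atoms, in the exo arrangement. The optimised structure has C7-C9 measuring 2.16 Å at the transition state; the forecast of 2.20 Å for C7-C9 was 0.04 Å too long, which counts as a hit. The second forming bond comes in with O3-C6 measuring 2.29 Å; the forecast of 2.40 Å for O3-C6 was 0.11 Å too long, which counts as a hit. The finished ring has C7-C9 measuring 1.54 Å at the product end of the path and O3-C6 measuring 1.45 Å. The motion across the saddle point can be divided between the two bonds. Of the stretching of the two forming bonds in the imaginary mode, C7-C9 makes up 75%.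

The charges are IAO charges and the bond orders are of Wiberg's kind, in the IAO basis, at B3LYP-D3(BJ)/def2-SVP. The bond order of O3-C6 at the transition state, 0.25, is smaller than that of C7-C9, 0.39. The bonds of the starting molecules stand at a bond order of 1.34 for C7-N4 at the transition state, a bond order of 1.54 for C9-C6 and a bond order of 1.21 for N4-O3. How far have the new bonds come? C7-C9 has covered 39% of the way to its product bond order, and O3-C6 has covered 27% of the way to its product bond order. The two forming bonds have made 33% of their change in bond order on average, and the blind forecast that the transition state would be early holds: the transition state is early.

What do the orbitals of the two partners look like? Partner A has the HOMO of partner A at -6.2 eV at B3LYP-D3(BJ)/def2-SVP and the LUMO of partner A at -1.6 eV at B3LYP-D3(BJ)/def2-SVP. Partner B has the HOMO of partner B at -6.6 eV at B3LYP-D3(BJ)/def2-SVP and the LUMO of partner B at 0.4 eV at B3LYP-D3(BJ)/def2-SVP. Pairing each filled orbital with the empty one across the way gives two gaps. The gap from the HOMO of partner A to the LUMO of partner B at B3LYP-D3(BJ)/def2-SVP, 6.5 eV, is larger than the gap from the HOMO of partner B to the LUMO of partner A at B3LYP-D3(BJ)/def2-SVP, 5.0 eV. Partner A has taken up 0.06 e of charge at the transition state, and partner B has given up 0.06 e of charge at the transition state.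

That leaves the energy of the step. Unless something else is named, an energy here is an electronic energy at ωB97M-V/def2-TZVP on geometries from B3LYP-D3(BJ)/def2-SVP in the gas phase and a barrier is counted from the separated molecules. For the whole step the calculation gives a reaction energy that comes to -40.3 kcal/mol in electronic energy between the separate, relaxed molecules of the two sides at ωB97M-V/def2-TZVP//B3LYP-D3(BJ)/def2-SVP in the gas phase. The climb to the saddle point can be split into what each partner pays to take its shape there and what the two gain from each other. The electronic distortion energy of partner B at B3LYP-D3(BJ)/def2-SVP in the gas phase, 5.4 kcal/mol, is smaller than that of partner A, 10.1 kcal/mol. Against these costs stands an electronic interaction energy of -12.7 kcal/mol between the two distorted partners at the transition state at B3LYP-D3(BJ)/def2-SVP in the gas phase. The 10.1 kcal/mol of electronic energy to distort partner A, the 5.4 kcal/mol of electronic energy to distort partner B and the electronic interaction energy of -12.7 kcal/mol between them add up to the barrier of 2.8 kcal/mol in electronic energy above the separated molecules at B3LYP-D3(BJ)/def2-SVP in the gas phase. The figure for the step at the reference level is a barrier of 8.6 kcal/mol in electronic energy above the separated molecules at ωB97M-V/def2-TZVP//B3LYP-D3(BJ)/def2-SVP in the gas phase, and the blind forecast of 15.0 kcal/mol for the barrier in electronic energy above the separated molecules at ωB97M-V/def2-TZVP//B3LYP-D3(BJ)/def2-SVP in the gas phase was 6.4 kcal/mol too high.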